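Question: how high is the barrier of the rearrangement `C/[CH:7]=[CH:5]/[CH2:4][O:3]/[CH:1]=[CH:8]\C1CC1>>C[C@H:7]([CH:5]=[CH2:4])[C@@H:8](C1CC1)[CH:1]=[O:3]`, and what does that figure depend on?

Read the structures as drawn. In `C/[CH:7]=[CH:5]/[CH2:4][O:3]/[CH:1]=[CH:8]\C1CC1` the oxygen O3 links a methylene carbon, C4, to a vinyl carbon, C1. C7 carries a methyl group and C8 carries a cyclopropyl ring of three carbons. C8-C7 forms and O3-C4 breaks. C1-O3 rises to a double bond, giving the aldehyde of `C[C@H:7]([CH:5]=[CH2:4])[C@@H:8](C1CC1)[CH:1]=[O:3]`, and C4-C5 rises to a double bond, giving a terminal vinyl group. C8-C1 drops to a single bond. C5-C7 drops to a single bond. The reacting atoms form a ring of six atoms in a chair shape at the saddle point.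

From these structures the forecaster expected the methyl group to take a pseudo-equatorial place and to cost almost nothing. The forecaster reasoned that the cyclopropyl group would be pushed toward a pseudo-axial place, and that this should raise the barrier somewhat over that of a bare system. It also thought that conjugation between the cyclopropyl group and the enol ether would be lost on the way. For the reaction energy, the forecaster argued that the new carbonyl group should drive the step downhill. It reasoned that the change from a disubstituted to a monosubstituted alkene would take back part of that gain.

Now the energies need a convention: the level is ωB97M-V/def2-TZVP//B3LYP-D3(BJ)/def2-SVP in the gas phase and the energies are given in electronic energy, unless something else is named; a barrier is counted from the reactant at its lowest located minimum. The saddle point then stands at a barrier of 32.0 kcal/mol in electronic energy above the reactant at its lowest located minimum at ωB97M-V/def2-TZVP//B3LYP-D3(BJ)/def2-SVP in the gas phase. The blind forecast of 29.0 kcal/mol for the barrier in electronic energy above the reactant at its lowest located minimum at ωB97M-V/def2-TZVP//B3LYP-D3(BJ)/def2-SVP in the gas phase came out 3.0 kcal/mol too low. Across the whole step: the blind forecast of -17.0 kcal/mol for the reaction energy in electronic energy between the separate, relaxed molecules of the two sides at ωB97M-V/def2-TZVP//B3LYP-D3(BJ)/def2-SVP in the gas phase came out 1.6 kcal/mol too low, which counts as a hit.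

Next, the kind of energy. With the zero-point term, going from electronic energy to electronic energy with zero-point energy at B3LYP-D3(BJ)/def2-SVP in the gas phase lowers the barrier, counted from the reactant at its lowest located minimum, by 1.2 kcal/mol. The enthalpy of activation is the difference in enthalpy between the saddle point and the reactant, that is, the electronic difference with zero-point and thermal terms included. For it, going from electronic energy to enthalpy at B3LYP-D3(BJ)/def2-SVP in the gas phase lowers the barrier, counted from the reactant at its lowest located minimum, by 1.7 kcal/mol. For the harmonic free energy, going from electronic energy to free energy (harmonic, 1 atm) at B3LYP-D3(BJ)/def2-SVP in the gas phase moves the barrier, counted from the reactant at its lowest located minimum, by 0.9 kcal/mol, which counts as about the same. With the low modes treated after Grimme the result is a barrier of 31.9 kcal/mol in free energy (low modes after Grimme, 1 atm) above the reactant at its lowest located minimum at ωB97M-V/def2-TZVP//B3LYP-D3(BJ)/def2-SVP in the gas phase. At the other standard state the calculation has a barrier of 31.9 kcal/mol in free energy (low modes after Grimme, 1 M) above the reactant at its lowest located minimum at ωB97M-V/def2-TZVP//B3LYP-D3(BJ)/def2-SVP in the gas phase.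

Last, the starting point of the count. Counting from the end of the path itself yields a barrier of 31.8 kcal/mol in electronic energy above the minimum at the reactant end of the path at ωB97M-V/def2-TZVP//B3LYP-D3(BJ)/def2-SVP in the gas phase.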